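`CCC(C)=[C:5]=[O:1].C[C:3](F)=[C:8]=O`

Which bonds have to be made and broken, among C3, C5, C8 and O1, in `CCC(C)=[C:5]=[O:1].C[C:3](F)=[C:8]=O>>CC/C(C)=[C:5]1/[O:1][C:8](=O)[C@@:3]1(C)F`?

The step drawn here, read from left to right, is a [2+2] cycloaddition of two ketenes to a 4-alkylidene beta-lactone (the diketene type).

Two bonds form: C3-C5 and C8-O1. No bond breaks outright. C3-C8 drops to a single bond, and C5-O1 drops to a single bond.

What are the two reactants? One is the ketene `CCC(C)=[C:5]=[O:1]`. Its central carbon is C5, doubly bonded to O1 on one side and to another carbon on the other. The second is the ketene `C[C:3](F)=[C:8]=O`. Its central carbon is C8, doubly bonded to its own oxygen on one side and to C3, the outer carbon of this ketene, on the other.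

Which groups stand at the reacting atoms? C3 bears a methyl group and a fluorine atom directly. C5 bears no group of its own, but the carbon next to it carries an ethyl group and a methyl group. C8 bears only its oxygen and C3. O1 is a bare ketene oxygen, bonded to C5 alone.

Which atom of one ketene meets which atom of the other? C3, the outer carbon of the fluorinated ketene, bonds to C5, the central carbon of its partner. C8, the central carbon of the fluorinated ketene, bonds to O1, the oxygen of its partner. The outer carbon of the ethyl-bearing ketene takes no new bond and keeps its double bond to C5.

What comes out? The product is `CC/C(C)=[C:5]1/[O:1][C:8](=O)[C@@:3]1(C)F`, and it holds a ring of four members. Going round that ring, one meets C5, O1, C8 and C3, and then C5 again. O1 is now the ring oxygen between C5 and C8. C8 keeps its oxygen as a carbonyl group. C5 carries the exocyclic double bond to the carbon with the ethyl and methyl groups, drawn with its geometry fixed. C3 is a drawn stereocentre bearing the methyl group and the fluorine atom.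

How far have C3-C5 and C8-O1 come at the saddle point of this step, and where does that stand among steps of its class?

At B3LYP-D3(BJ)/def2-SVP in the gas phase: electronic energies, counted from the complex of the two partners; a bond's progress is the share made of its change in Wiberg bond order between the path's two ends. This step's barrier is 19.9 kcal/mol and its reaction energy -38.0 kcal/mol. The saddle point in numbers: C3-C5 2.02 Å (bond order 0.37) and C8-O1 2.29 Å (bond order 0.15). On the mean the two forming bonds have come 26% of their way at the saddle point; the 251 steps of its class computed alike show a median of 33%, eight of ten between 26% and 44%: this step lies at the lower edge of that span, within a point of its end. Cut in two at their median reaction energy, -30.8 kcal/mol, these steps part so: the more downhill half has its saddle points at a median of 28%, the other half at 39%: in this class the bonds have come less far at the saddle points of the more downhill steps; this step is of the more downhill half. Over 87 classes computed alike the classes' saddle points lie at a median of 27% in the most downhill third of the classes, by their median reaction energies (-107.9 kcal/mol to -31.5 kcal/mol), of 39% in the middle third and of 51% in the third at the uphill end (-9.5 kcal/mol to +39.7 kcal/mol); this step's class, at -30.8 kcal/mol, stands in the middle third; for related steps textbooks know this direction, the more downhill the earlier the saddle point, as the Hammond postulate. In 97 of every 100 steps of this step's class the bond that stands in C3-C5's place is further along at the saddle point than the one in C8-O1's, in 0 the other way round; in 3 the two are level or no call can be made; in this step C3-C5 is the further along. In this step's class the bonds have come within 11 points of the class's median in eight of ten or more of the steps: so much to allow for on a next step of the class; less far the more downhill that next step is.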